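`C[S:7][O:3][CH2:9][C:2]#[C:4]c1ncco1`

On the left-hand structure a methyl group sits on the sulfur S7, and S7 is bonded to the oxygen O3. O3 carries the methylene carbon C9, C9 is joined to the alkyne carbon C2, and the other alkyne carbon C4 bears an oxazole ring. The step as drawn is `C[S:7][O:3][CH2:9][C:2]#[C:4]c1ncco1>>C[S@@:7](=[O:3])[C:4](c1ncco1)=[C:2]=[CH2:9]`. The step drawn here, read from left to right, is a [2,3]-sigmatropic rearrangement of a propargylic sulfenate to an allenyl sulfoxide. Comparing the two sides, C4-S7 forms and C9-O3 breaks, while C2-C9 rises to a double bond, O3-S7 rises to a double bond and C2-C4 drops from a triple to a double bond.

What would a chemist expect from these structures alone? The forecaster pictured S7, O3, C9, C2 and C4 closing into a five-membered ring, so one would expect a single smooth stage over one transition state and no intermediate. The forecaster reasoned that swapping a weak sulfur-oxygen single bond and a carbon-oxygen single bond for a strong sulfoxide bond and a carbon-sulfur bond would strongly favour the product. The forecaster concluded that the transition state should lie early and should still resemble the sulfenate. The forecaster reasoned that C9-O3 would be the weakest link and that it should stretch noticeably before C4-S7 had formed to any great degree. The forecaster thought the oxazole ring on C4 would lower the barrier somewhat. The forecaster judged that the step should run readily near ambient conditions and assumed a barrier to suit.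

Now to the path. Barriers are counted from the minimum at the reactant end of the path; unless something else is named they are given in electronic energy, in the gas phase, at B3LYP-D3(BJ)/def2-SVP. Bond orders are Wiberg bond orders in the IAO basis. Start with the two bonds C4-S7 and C9-O3: at 1% of the stretch of the path in which the bonds change the electronic energy at B3LYP-D3(BJ)/def2-SVP in the gas phase is 10.4 kcal/mol above the minimum at the reactant end of the path, with C4-S7 at 2.87 Å (bond order 0.04), C9-O3 at 1.46 Å (0.90).

Where does the transition state lie? The transition state comes at 53% of the stretch of the path in which the bonds change. The blind forecast that the transition state would be early does not hold: the two forming and breaking bonds have made 61% of their change in bond order at the transition state, on average: by that measure (under 40% early, over 60% late) it is late; where it lies on the way, in per cent of the stretch, is another measure.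

How high is the climb? The calculation gives a barrier of 14.7 kcal/mol in electronic energy above the minimum at the reactant end of the path at ωB97M-V/def2-TZVP//B3LYP-D3(BJ)/def2-SVP in the gas phase. The path itself shows a barrier of 18.0 kcal/mol in electronic energy above the minimum at the reactant end of the path at B3LYP-D3(BJ)/def2-SVP in the gas phase. The blind forecast of 18.0 kcal/mol for the barrier in electronic energy above the minimum at the reactant end of the path at B3LYP-D3(BJ)/def2-SVP in the gas phase was exactly right, which counts as a hit.

Do C4-S7 and C9-O3 change together or one after the other? C4-S7 reaches half of its change at 37% of the stretch of the path in which the bonds change, while C9-O3 reaches half of its change at 56% of that stretch. The blind forecast that C9-O3 would change before C4-S7 along the path does not hold: along the path C9-O3 lags behind C4-S7. As for the shape of the path, the forecast that the path would run in one stage holds: along the path the bonds change in one stage.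

Then C4-S7 and C9-O3 once more: at 74% of the stretch of the path in which the bonds change the electronic energy at B3LYP-D3(BJ)/def2-SVP in the gas phase is 12.9 kcal/mol above the minimum at the reactant end of the path, with C4-S7 at 1.96 Å (bond order 0.68), C9-O3 at 2.29 Å (0.17). The point at 74% of that stretch is not the path's end: its energy stands 8.8 kcal/mol above the minimum at the product end of the path. The step as drawn has a reaction energy in electronic energy between the minima at the two ends of the path at B3LYP-D3(BJ)/def2-SVP in the gas phase that comes to 4.1 kcal/mol. Oxidised sulfur needs a larger basis than def2-SVP. With the geometries unchanged, a better level, ωB97M-V/def2-TZVP, gives this step a reaction energy of -5.9 kcal/mol. In electronic energy the path therefore ends below its start, not above.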